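The first thought on seeing these structures is of a three-atom chain meeting an alkene: `CC[C:5]#[N+:1][N-:3]C.C/[CH:2]=[CH:7]\OC(F)(F)F>>CC[C:5]1=[N:1][N:3](C)[C@@H:2](C)[C@H:7]1OC(F)(F)F`. The chain ends C5 and N3 each pick up one alkene carbon, C5 joining C7 and N3 joining C2, and the product has a ring of five atoms. As drawn, from left to right, this step is a 1,3-dipolar cycloaddition of a nitrile imine to an alkene. Partner A is `CC[C:5]#[N+:1][N-:3]C`, which bears N1, N3 and C5, and partner B is `C/[CH:2]=[CH:7]\OC(F)(F)F`, which bears C2 and C7. Partner A carries an ethyl group on C5 and a methyl group on N3. Partner B carries a methyl group on C2 and a trifluoromethoxy group on C7. In the product, C7-C2 drops to a single bond and C5-N1 drops from a triple to a double bond.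

The forecaster reasoned that the trifluoromethoxy group would be only a weak donor, since the trifluoromethyl group pulls electron density off the oxygen. It reasoned that the alkene would then be only mildly polarized. The forecaster judged the attachment drawn here, C5 onto the oxygen-bearing C7, to be one that the oxygen would not normally favor. That mismatch should cost energy, and so should bringing the dipole across an alkene with a substituent on each carbon and with the ethyl and methyl groups nearby. The barrier should therefore sit above that of a simple terminal alkene. Against that, the forecaster thought a nitrile imine a reactive dipole, and it expected two new sigma bonds and a stable ring to make the step strongly exothermic. The forecaster concluded that those two points would keep the barrier within bounds. It guessed a single figure for it. The same two points should also bring the transition state early, with both forming bonds still long. The forecaster reasoned that C5 would carry the largest frontier-orbital weight on the dipole, so C5-C7 should be the shorter of the two and N3-C2 the longer. It guessed one length for each.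

Now to the calculation, and to the energy bill first. For the energies that come next, unless something else is named, barriers are counted from the separated molecules and given in electronic energy, in the gas phase, at B3LYP-D3(BJ)/def2-TZVP//B3LYP-D3(BJ)/def2-SVP. Split by partner, the bill for reaching the transition state looks like this in the calculation: the 11.1 kcal/mol of electronic energy to distort partner A, the 6.3 kcal/mol of electronic energy to distort partner B and the electronic interaction energy of -14.5 kcal/mol between them add up to the barrier of 2.9 kcal/mol in electronic energy above the separated molecules at B3LYP-D3(BJ)/def2-SVP in the gas phase. The figure to carry forward for the step is a 6.3 kcal/mol barrier at B3LYP-D3(BJ)/def2-TZVP//B3LYP-D3(BJ)/def2-SVP in the gas phase, in electronic energy, above the separated molecules. The blind forecast of 15.5 kcal/mol for the barrier in electronic energy above the separated molecules at B3LYP-D3(BJ)/def2-TZVP//B3LYP-D3(BJ)/def2-SVP in the gas phase turned out 9.2 kcal/mol too high. The whole step comes with a -58.4 kcal/mol reaction energy at B3LYP-D3(BJ)/def2-TZVP//B3LYP-D3(BJ)/def2-SVP in the gas phase, in electronic energy, between the separate, relaxed molecules of the two sides.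

For the frontier orbitals of the two partners, the calculation places the HOMO of partner A at -5.7 eV at B3LYP-D3(BJ)/def2-SVP and the LUMO of partner B at 0.2 eV at B3LYP-D3(BJ)/def2-SVP. The gap from the HOMO of partner B to the LUMO of partner A at B3LYP-D3(BJ)/def2-SVP, 6.8 eV, is larger than the gap from the HOMO of partner A to the LUMO of partner B at B3LYP-D3(BJ)/def2-SVP, 5.8 eV.

Next come the two new bonds themselves, starting with the one on the oxygen-bearing carbon. The optimised transition state has a C5-C7 distance of 2.32 Å at the transition state. The forecast of 2.22 Å for C5-C7 turned out 0.10 Å too short, which counts as a hit. The other new bond stands at an N3-C2 distance of 2.37 Å. The forecast of 2.42 Å for N3-C2 turned out 0.05 Å too long, which counts as a hit. For scale, the finished ring has a C5-C7 distance of 1.51 Å at the product end of the path and an N3-C2 distance of 1.47 Å.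

Bond orders come next, and the bond orders are of Wiberg's kind, in the IAO basis and the charges are IAO charges, at B3LYP-D3(BJ)/def2-SVP. The bond order of C5-C7 at the transition state, 0.25, and that of N3-C2, 0.23, are about the same. Among the bonds already present in the starting molecules, the same structure has a C5-N1 bond order of 2.09 at the transition state, a C7-C2 bond order of 1.64 and an N1-N3 bond order of 1.42. As for charge, partner A has given up 0.08 e of charge at the transition state and partner B has taken up 0.08 e of charge at the transition state.

How far has the ring closure come? C5-C7 has covered 25% of the way to its product bond order at the transition state, and N3-C2 has covered 23% of the way to its product bond order. At the transition state, C5-C7 and N3-C2 are about equally far along. The two forming bonds have made 24% of their change in bond order on average at the transition state, with a synchronicity of 0.97 at the transition state. The path has a single stage. On the position of the transition state along that path, the blind forecast that the transition state would be early holds: this is an early transition state. B3LYP-D3(BJ)/def2-TZVP puts this step's reaction energy too high: on the same geometries ωB97M-V/def2-TZVP gives -71.2 kcal/mol.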